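Two bonds have to be made in `CC(=O)[N-:5]/[N+:3](C)=[N:2]/C(F)(F)F.CS[C:9]#[CH:1]>>CS[C:9]1=[CH:1][N:2](C(F)(F)F)[N:3](C)[N:5]1C(C)=O`: N2-C1 and N5-C9. None has to break outright. N2-N3 drops to a single bond, and C1-C9 drops to a double bond. N5-N3 is drawn as a single bond on both sides of the arrow.

The left-hand partner is an open chain of three nitrogen atoms, N5, N3 and N2. N5 carries the acetyl group and a formal negative charge. N3, in the middle, carries a methyl group and a formal positive charge, and it is doubly bonded to N2. N2 carries the trifluoromethyl group. The other partner is a terminal alkyne: C1 bears a hydrogen, and C9 bears the sulfur of a methylthio group.

The two ends of the nitrogen chain are the atoms that take up the alkyne. N2 bonds to C1 and N5 bonds to C9, so the nitrogen with the trifluoromethyl group ends up bonded to the carbon with the hydrogen, and the nitrogen with the acetyl group ends up bonded to the carbon with the sulfur. Each of the four atoms N2, N5, C1 and C9 has one neighbour added. N3 forms no new bond and keeps its three neighbours, standing between N2 and N5. As drawn, the product is a five-membered ring of C9, C1, N2, N3 and N5, with C1-C9 as its one double bond. Its three adjacent nitrogen atoms each have three single bonds, and the formal charges of the chain are gone.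

At the transition state the reacting atoms form a ring of five atoms. How high is this saddle point above the complex of the two partners?

Energies are electronic, at B3LYP-D3(BJ)/def2-SVP; the barrier is counted from the complex of the two partners; each number in a solvent rests on single points at the gas-phase geometries and is set against the gas phase; 0.5 kcal/mol or less counts as about the same. The calculation gives this ring closure a barrier of 15.6 kcal/mol in the gas phase. Acetonitrile raises the barrier by 0.6 kcal/mol in the conductor-like model and raises it by 0.4 kcal/mol in SMD: the second counts as about the same as in the gas phase. Toluene raises the barrier by 0.4 kcal/mol in the conductor-like model and lowers it by 0.2 kcal/mol in SMD: both count as about the same as in the gas phase. Between the two solvents in the conductor-like model the barrier differs by 0.2 kcal/mol, which counts as about the same. By charge is meant the IAO charge. The labelled atoms are N2, N3 and N5 of the nitrogen chain and the alkyne carbons C1 and C9; at them N2-C1 and N5-C9 form, N2-N3 drops to a single bond and C1-C9 drops to a double bond. Signs aside, the labelled atoms bear 0.23 e less charge at the transition state than at the reactant end of the path. Of every 100 steps computed alike whose labelled atoms bear over 0.10 e less charge, signs aside, at the transition state, acetonitrile in the conductor-like model lowers the barrier in 31, leaves it about the same in 35 and raises it in 34: this step is one of the 34 with the higher barrier; in SMD acetonitrile leaves this step's barrier about the same.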